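`C[C:8](c1cccc(Cl)c1)=[CH2:3].C[C:10](=[O:2])[O:4][OH:1]`

In the alkene, C8 carries a methyl group and a phenyl ring with a chlorine meta to the point of attachment, while C3 at the other end of the double bond is an unsubstituted methylene end. In the other partner, O1 carries H1 and is joined to O4, and O4 sits on the carbonyl carbon C10, which also bears O2 and a methyl group. The reaction as drawn is `C[C:8](c1cccc(Cl)c1)=[CH2:3].C[C:10](=[O:2])[O:4][OH:1]>>C[C@@:8]1(c2cccc(Cl)c2)[CH2:3][O:1]1.C[C:10]([OH:2])=[O:4]`. The step drawn here, read from left to right, is an epoxidation of an alkene by a peracid (the Prilezhaev reaction).

The drawing asks for C3-O1, C8-O1 and H1-O2 to form and for O1-H1 and O1-O4 to break, so O1 ends up bonded to both C3 and C8, and H1 ends up on O2. C3-C8 drops to a single bond, O4-C10 rises to a double bond, and C10-O2 drops to a single bond.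

From these structures the forecaster reasoned that every bond change would run through a single transition state and that the path would have one stage. The forecaster argued that the methyl group and the aryl ring on C8 would pull the barrier down. The meta chlorine and the double substitution at C8 should hold it up a little. The forecaster expected the O1-O4 bond to lengthen first and the transfer of H1 from O1 to O2 to lag until after the saddle point. The transition state was expected to come early with respect to the new carbon-oxygen bonds and the proton shift.

The path is now followed from the reactant end toward the product end. For the energies, energies are given in electronic energy at B3LYP-D3(BJ)/def2-SVP in the gas phase, unless something else is named, and a barrier is counted from the complex of the two partners. Likewise, by bond order is meant the Wiberg bond order in the IAO basis. O1 is the atom to watch, with its contacts to C3, C8, H1 and O4, along with the contact of H1 to O2: in the calculation, at 3% of the stretch of the path in which the bonds change the electronic energy at B3LYP-D3(BJ)/def2-SVP in the gas phase is 13.3 kcal/mol above the complex of the two partners, with C3-O1 at 2.30 Å (bond order 0.08), C8-O1 at 2.57 Å (0.05), H1-O2 at 1.73 Å (0.10), O1-H1 at 0.99 Å (0.75), O1-O4 at 1.51 Å (0.89).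

Where does the transition state lie? The transition state comes at 31% of the stretch of the path in which the bonds change. How high does the energy stand there? One value is a barrier of 30.9 kcal/mol in electronic energy above the complex of the two partners at ωB97M-V/def2-TZVP//B3LYP-D3(BJ)/def2-SVP in the gas phase. The path's own value is a barrier of 21.7 kcal/mol in electronic energy above the complex of the two partners at B3LYP-D3(BJ)/def2-SVP in the gas phase. The blind forecast of 14.0 kcal/mol for the barrier in electronic energy above the complex of the two partners at B3LYP-D3(BJ)/def2-SVP in the gas phase came out 7.7 kcal/mol too low.

Which bonds carry the change at the saddle point? At the transition state, C3-O1 is further along than C8-O1, and at the transition state, O1-H1 is less advanced than O1-O4. As to position, the blind forecast that the transition state would be early holds: the several forming and breaking bonds have made 26% of their change in bond order at the transition state, on average: by that measure (under 40% early, over 60% late) it is early; where it lies on the way, in per cent of the stretch, is another measure. The blind forecast that the path would run in one stage holds: the path has a single stage.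

Do the bonds change together or one after the other? Along the path C3-O1 changes before C8-O1, and along the path H1-O2 and O1-H1 change together. O1-O4 reaches half of its change at 33% of the stretch of the path in which the bonds change, and O1-H1 reaches half of its change at 79% of that stretch. The blind forecast that O1-O4 would change before O1-H1 along the path holds: along the path O1-O4 changes before O1-H1.

Then C8-O1, H1-O2 and O1-H1 come into view: at 76% of the stretch of the path in which the bonds change the electronic energy at B3LYP-D3(BJ)/def2-SVP in the gas phase is 0.1 kcal/mol above the complex of the two partners, with C3-O1 at 1.43 Å (bond order 0.92), C8-O1 at 1.95 Å (0.46), H1-O2 at 1.42 Å (0.33), O1-H1 at 1.15 Å (0.52), O1-O4 at 2.28 Å (0.07). The point at 76% of that stretch is not the path's end: its energy stands 53.4 kcal/mol above the minimum at the product end of the path. The calculation gives a -53.3 kcal/mol reaction energy in electronic energy between the minima at the two ends of the path at B3LYP-D3(BJ)/def2-SVP in the gas phase.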